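`N#Cc1cccc([C@H:4]([CH:7]=[CH2:2])[O:6][C:9]#[N:3])c1`

N3-C2 forms and O6-C4 breaks: one new bond and one lost, and everything else in this step is a shift of bond order among the atoms between those two. The starting material is `[CH2:2]=[CH:7][C@H:4]([O:6][C:9]#[N:3])c1cccc(C#N)c1`. Reading it from the middle outward, C4 is a stereocentre carrying four different things: a hydrogen, a benzene ring, a vinyl group and the oxygen O6. The vinyl group is C7 double-bonded to the terminal carbon C2, which bears two hydrogens. O6 is tied to C9, and C9 is triple-bonded to N3, which makes a cyanate group hanging from C4. The benzene ring also carries a cyano group, meta to C4.

The six reacting atoms are C4, C7, C2, N3, C9 and O6, and at the transition state they form a ring. Around that ring, C9-O6 rises to a double bond and C4-C7 rises to a double bond. C7-C2 drops to a single bond, and N3-C9 goes from triple to double.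

The product is `N#Cc1cccc(/[CH:4]=[CH:7]\[CH2:2][N:3]=[C:9]=[O:6])c1`. The benzene ring, with its cyano group still meta, stands on C4, which is now an alkene carbon with one hydrogen and is no longer a stereocentre. The alkene runs from C4 to C7 and is drawn with the ring and the C2 methylene on the same side. C2 now carries N3, and N3, C9 and O6 make up an isocyanate group, with O6 bonded to C9 alone. For anyone planning a synthesis, the three-carbon chain stays connected, and the heteroatom group has moved from one end of it to the other, attached through nitrogen in place of oxygen.

A card of this reaction's class is counted over 48 reactions that we have computed ourselves, each with a path that joins its two ends; each is, as drawn, a [3,3]-sigmatropic rearrangement of an allylic cyanate or thiocyanate to an isocyanate or isothiocyanate; all of them are computed here along the path that forms the new stereogenic double bond in the (Z) form, and start from an allyl cyanate or allyl thiocyanate. Energies are electronic energies at ωB97M-V/def2-TZVP//B3LYP-D3(BJ)/def2-SVP in the gas phase; a barrier counts from the minimum at the reactant end of the path. The card's median barrier is 17.6 kcal/mol, and eight of ten of its barriers lie between 14.2 kcal/mol and 19.8 kcal/mol. The card's test on itself: each member is left out in turn and given the median of the others; the mean absolute error is 2.0 kcal/mol, and 67% of the estimates lie within two kcal/mol. Made without this reaction, the estimate is 17.6 kcal/mol. Computed for this reaction itself, the barrier is 16.6 kcal/mol. Among the card's barriers this one lies inside the span that holds eight of ten. The estimate missed by 1.0 kcal/mol, too high; that is smaller than the card's mean error of 2.0 kcal/mol. At the saddle point, N3-C2: between 2.40 Å and 2.65 Å in eight of ten of the card's reactions, 2.56 Å by the card's estimate, 2.54 Å in the calculation; O6-C4: between 1.97 Å and 2.13 Å in eight of ten of the card's reactions, 2.05 Å by the card's estimate, 2.03 Å in the calculation. By how far its bonds have changed, this is an early transition state.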